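Here is the problem as it is set. We have the step `[H]/[N:2]=[CH:3]\[CH2:4][CH2:8][OH:1]>>[O:1]=[CH2:8].[NH2:2][CH:3]=[CH2:4]`, and we are asked two things: how high is the barrier above the reactant, and how do O1-H1 and N2-H1 compare in how far each has changed at the transition state? The answer is wanted in the following convention. The RGD1 data set reports no path followed from this saddle point at a DFT level; it assigned the saddle point to this reaction with a trained classifier. The saddle point and the energies are the set's: electronic energies at B3LYP-D3/TZVP in the gas phase, each side as the set optimised it, each molecule on its own. Ours, at B3LYP-D3(BJ)/def2-SVP on the set's geometries, are the bond orders (Wiberg, IAO basis) and the IAO charges.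

We read the structures as drawn. In the reactant, the hydroxyl oxygen O1 carries H1 and sits on C8, C8 is bonded to C4, C4 to C3, and C3 is doubly bonded to N2. In the products, the former H1 sits on N2. That means N2-H1 forms, O1-H1 breaks and C8-C4 breaks. C8-O1 rises to a double bond, C4-C3 rises to a double bond, and C3-N2 drops to a single bond. The reacting atoms O1, H1, N2, C3, C4 and C8 form a ring of six atoms at the transition state.

What would one expect with no computer at hand? The forecaster reasoned from the analogous fragmentation of hydroxy carbonyl compounds. It thought that the nitrogen, as a more basic acceptor for the proton, should bring the barrier below theirs. The forecaster reasoned that the functional should underestimate such barriers somewhat. For H1, the forecaster pictured a proton about evenly shared or a little beyond, so that O1-H1 should be clearly stretched. The forecaster thought the carbon-carbon distance should lie where six-membered transition states of this kind usually have it.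

Now the energies. The calculation gives a 37.8 kcal/mol barrier above the reactant. On that height, the blind forecast of 32.0 kcal/mol for the barrier was 5.8 kcal/mol too low. The products stand at a reaction energy of 15.9 kcal/mol. For the way back we have a 22.0 kcal/mol reverse barrier above the separate products.

Next, the geometry. The optimised saddle point has 1.24 Å for N2-H1 and 1.29 Å for O1-H1 and 2.05 Å for C8-C4 at the transition state. The forecast of 1.28 Å for O1-H1 was 0.01 Å too short, which counts as a hit. As for the carbon-carbon distance, the forecast of 2.05 Å for C8-C4 was exactly right, which counts as a hit.

How far has each bond to hydrogen changed? In bond order, O1-H1 has made 55% of its change in bond order, and N2-H1 has made 53% of its change in bond order. O1-H1 and N2-H1 are about equally far along at the transition state.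

In short: a barrier of 37.8 kcal/mol above the reactant at B3LYP-D3/TZVP; O1-H1 and N2-H1 equally far along at the transition state.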